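`C[Si:9](C)(C)[C@@H:8]1[CH:6]=[CH:3][CH:5]=[C:7]1c1ccco1>>C[Si:9](C)(C)[C@:7]1(c2ccco2)[CH:8]=[CH:6][CH:3]=[CH:5]1`

`C[Si:9](C)(C)[C@@H:8]1[CH:6]=[CH:3][CH:5]=[C:7]1Cl>>C[Si:9](C)(C)[C@:7]1(Cl)[CH:8]=[CH:6][CH:3]=[CH:5]1`

As drawn, from left to right, either reaction is a [1,5]-sigmatropic shift of a silyl group around a cyclopentadiene ring.

The single change between the two structures is the group on C7: a 2-furyl group in the 2-furyl member, a chlorine atom in the chloro member. Each reactant is a cyclopentadiene, a five-membered carbon ring with two double bonds. Its ring runs through C8, C6, C3, C5 and C7, and C7 closes the ring by its bond to C8. C8 is the saturated ring carbon; it carries one hydrogen and a trimethylsilyl group attached through Si9. One double bond joins C6 and C3, the other joins C5 and C7. In both members, Si9-C7 forms and Si9-C8 breaks. Within the ring, C8-C6 and C5-C3 rise to double bonds, while C7-C5 and C3-C6 drop to single bonds. The varied group thus sits on an atom that gains a bond, and that atom is the direct neighbour of C8, the atom that loses one. Each product is again a cyclopentadiene, with C7 as its saturated ring carbon. In the 2-furyl member, C7 ends up bearing the trimethylsilyl and 2-furyl groups; in the chloro member, it bears the trimethylsilyl group and chlorine.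

The kind of energy and the level stay the same throughout: electronic energy, at B3LYP-D3(BJ)/def2-SVP; two barriers that lie 1.0 kcal/mol or less apart count as too close to call; both members' barriers are counted from the reactant at its lowest located minimum; each structure is the one optimised in the gas phase, with the solvent model added by a single-point calculation. The 2-furyl member's barrier stands at 17.4 kcal/mol and the chloro member's at 19.0 kcal/mol in the gas phase: the two lie 1.6 kcal/mol apart, and the 2-furyl member has the lower barrier. In a conductor-like polarizable continuum model of acetonitrile one finds a barrier of 17.4 kcal/mol for the 2-furyl member and of 18.9 kcal/mol for the chloro member, a gap of 1.5 kcal/mol with the 2-furyl member as the lower. Going from the gas phase to the conductor-like model of acetonitrile, the barrier of the 2-furyl member moves by 0.0 kcal/mol, that of the chloro member by -0.1 kcal/mol; taken as the chloro member's barrier less the 2-furyl member's, the gap is +1.6 kcal/mol in the gas phase and +1.5 kcal/mol in the conductor-like model of acetonitrile, a move of 0.1 kcal/mol. Across 132 counted pairs of 107 reactions in this class, a gap moves by 0.2 kcal/mol in the median where a barrier moves by 0.1 kcal/mol (sizes alone), and by 0.5 kcal/mol or less in eight pairs of ten; the order that is called in the gas phase, in 98 pairs, stands in the conductor-like model of acetonitrile in 95, is turned round in none and is too close to call in 3; this pair is one of those counted. As for a further pair of this class, take the gap in the gas phase as the estimate of the gap in the conductor-like model of acetonitrile, usually to within 0.5 kcal/mol; the barriers themselves move no further in this class: 0.1 kcal/mol in the median against 0.2 kcal/mol; these numbers leave aside how near the continuum model comes to the truth. The gap of this pair moves by 0.1 kcal/mol, which lies within the 0.5 kcal/mol that covers eight cases of ten; and the order stands: the lower barrier is the 2-furyl member's in the gas phase and in the conductor-like model of acetonitrile.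

How often such an estimate holds was counted on some computed cases of the class; for further cases it may hold less often.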